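Look at the ring of atoms in which the bonds change, class: at the saddle point of `c1csc([C:6]#[N+:8][O-:4])c1.O=[N+]([O-])[CH:1]=[CH2:9]>>O=[N+]([O-])[C@H:1]1[C:6](c2cccs2)=[N:8][O:4][CH2:9]1` the reacting atoms form a ring of five atoms, namely C6, N8, O4, C9 and C1.

As drawn, from left to right, this step is a 1,3-dipolar cycloaddition of a nitrile oxide to an alkene.

What can you read off the drawing? The nitrile oxide `[O-:4][N+:8]#[C:6]c1cccs1` offers the chain C6, N8, O4, and C6 carries the ring with the sulfur atom. The alkene `[CH2:9]=[CH:1][N+](=O)[O-]` offers C1, which bears the nitro group, and C9, its methylene end. Which bonds are new? C6-C1 forms and O4-C9 forms, so a ring closes in the product `O=[N+]([O-])[C@@H:1]1[CH2:9][O:4][N:8]=[C:6]1c1cccs1`. The old C1-C9 double bond drops to a single bond, and the C6-N8 triple bond drops to a double bond.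

Where do the structures come from? The saddle point and the minima on both sides were optimised at B3LYP-D3(BJ)/def2-SVP in the gas phase, and every other level you meet today is a single point on those geometries. That leaves you with open questions. How high is the barrier at each level? What does each level give for the reaction energy? And how large is each shift against the geometry's own level, and in which direction?

Unless something else is named, barriers are counted from the separated molecules and given in electronic energy, in the gas phase, at B3LYP-D3(BJ)/def2-SVP.

Start at home: the calculation finds a 4.4 kcal/mol barrier at B3LYP-D3(BJ)/def2-SVP in the gas phase, in electronic energy, above the separated molecules. Now take the other levels, one at a time, on the same structures. First comes a 12.3 kcal/mol barrier at B3LYP/def2-SVP//B3LYP-D3(BJ)/def2-SVP in the gas phase, in electronic energy, above the separated molecules. The next level yields a 6.7 kcal/mol barrier at M06-2X/6-31G(d)//B3LYP-D3(BJ)/def2-SVP in the gas phase, in electronic energy, above the separated molecules. The third brings a 4.6 kcal/mol barrier at PBE0-D3(BJ)/def2-SVP//B3LYP-D3(BJ)/def2-SVP in the gas phase, in electronic energy, above the separated molecules. The fourth brings an 8.4 kcal/mol barrier at ωB97M-V/def2-TZVP//B3LYP-D3(BJ)/def2-SVP in the gas phase, in electronic energy, above the separated molecules.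

Now turn to the product side of the step. At home you have a reaction energy of -42.9 kcal/mol at B3LYP-D3(BJ)/def2-SVP in the gas phase, in electronic energy, between the separate, relaxed molecules of the two sides. The other levels, in the same sequence, start with a reaction energy of -35.8 kcal/mol at B3LYP/def2-SVP//B3LYP-D3(BJ)/def2-SVP in the gas phase, in electronic energy, between the separate, relaxed molecules of the two sides. Next you have a reaction energy of -52.2 kcal/mol at M06-2X/6-31G(d)//B3LYP-D3(BJ)/def2-SVP in the gas phase, in electronic energy, between the separate, relaxed molecules of the two sides. Then comes a reaction energy of -49.3 kcal/mol at PBE0-D3(BJ)/def2-SVP//B3LYP-D3(BJ)/def2-SVP in the gas phase, in electronic energy, between the separate, relaxed molecules of the two sides. The fourth gives a reaction energy of -48.7 kcal/mol at ωB97M-V/def2-TZVP//B3LYP-D3(BJ)/def2-SVP in the gas phase, in electronic energy, between the separate, relaxed molecules of the two sides.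

Back to the barrier, then, and to the shifts, taken in the same sequence. What does the dispersion term do? At B3LYP-D3(BJ)/def2-SVP, in electronic energy, the D3(BJ) dispersion term lowers the barrier, counted from the separated molecules, by 7.9 kcal/mol. And the next level? Going from B3LYP-D3(BJ)/def2-SVP to M06-2X/6-31G(d)//B3LYP-D3(BJ)/def2-SVP, in electronic energy in the gas phase, raises the barrier, counted from the separated molecules, by 2.3 kcal/mol. The third? Going from B3LYP-D3(BJ)/def2-SVP to PBE0-D3(BJ)/def2-SVP//B3LYP-D3(BJ)/def2-SVP, in electronic energy in the gas phase, moves the barrier, counted from the separated molecules, by 0.2 kcal/mol: the two values count as about the same. And the fourth? Going from B3LYP-D3(BJ)/def2-SVP to ωB97M-V/def2-TZVP//B3LYP-D3(BJ)/def2-SVP, in electronic energy in the gas phase, raises the barrier, counted from the separated molecules, by 4.0 kcal/mol.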